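Read the two molecules as drawn. In `Br[c:4]1[cH:7][cH:3]o[cH:6]1` a five-membered ring holds one oxygen and four carbons; C3 and C6 are the carbons next to that oxygen, C4 bears the bromine, and C7 lies between C3 and C4. So C6 has the brominated carbon as its neighbour, while C3 has an unsubstituted one. In `O=[N+]([O-])[CH:2]=[CH2:8]` the nitro group is attached to C2, and C8 is a plain methylene end.

Which bonds must change to reach `O=[N+]([O-])[C@H:2]1[C@H:6]2O[C@H:3]([CH:7]=[C:4]2Br)[CH2:8]1`? C3-C8 forms and C6-C2 forms. C7-C4 rises to a double bond, while C3-C7, C4-C6 and C8-C2 each drop to a single bond. The nitro-bearing C2 thus ends up next to C6, on the same side as the bromine on C4, and the ring oxygen becomes a bridge between C3 and C6.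

What shape does the saddle point take? The reacting atoms there form a ring of six atoms, and the arrangement is exo. This geometry, like those of the minima on both sides, was optimised at B3LYP-D3(BJ)/def2-SVP; each of the other levels is a single point on those structures.

How high is the climb at the geometry's own level, and what does the product side return? One convention before any energy: what follows is electronic energy at B3LYP-D3(BJ)/def2-SVP in the gas phase wherever nothing else is named, with each barrier counted from the separated molecules. The approach of the two molecules costs a 13.1 kcal/mol barrier in electronic energy above the separated molecules at B3LYP-D3(BJ)/def2-SVP in the gas phase. For the whole step the calculation finds a reaction energy of -14.6 kcal/mol in electronic energy between the separate, relaxed molecules of the two sides at B3LYP-D3(BJ)/def2-SVP in the gas phase.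

What does the second level with the same family name give? Here the saddle point stands at a 20.0 kcal/mol barrier in electronic energy above the separated molecules at B3LYP/6-31G(d)//B3LYP-D3(BJ)/def2-SVP in the gas phase. Against the geometry's own level, in electronic energy in the gas phase, the change from B3LYP-D3(BJ)/def2-SVP to B3LYP/6-31G(d)//B3LYP-D3(BJ)/def2-SVP raises the barrier, counted from the separated molecules, by 6.9 kcal/mol. The product side comes with a reaction energy of -9.1 kcal/mol in electronic energy between the separate, relaxed molecules of the two sides at B3LYP/6-31G(d)//B3LYP-D3(BJ)/def2-SVP in the gas phase.

What of the other family, with the basis set of the geometry kept? The single points yield a 15.4 kcal/mol barrier in electronic energy above the separated molecules at ωB97X-D/def2-SVP//B3LYP-D3(BJ)/def2-SVP in the gas phase, and in electronic energy in the gas phase, the change from B3LYP-D3(BJ)/def2-SVP to ωB97X-D/def2-SVP//B3LYP-D3(BJ)/def2-SVP raises the barrier, counted from the separated molecules, by 2.3 kcal/mol. Alongside stands a reaction energy of -19.9 kcal/mol in electronic energy between the separate, relaxed molecules of the two sides at ωB97X-D/def2-SVP//B3LYP-D3(BJ)/def2-SVP in the gas phase.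

And with the other basis set of that family? The computed value is an 18.7 kcal/mol barrier in electronic energy above the separated molecules at ωB97X-D/def2-TZVP//B3LYP-D3(BJ)/def2-SVP in the gas phase. The step as a whole has a reaction energy of -15.8 kcal/mol in electronic energy between the separate, relaxed molecules of the two sides at ωB97X-D/def2-TZVP//B3LYP-D3(BJ)/def2-SVP in the gas phase. As for the shift, in electronic energy in the gas phase, the change from B3LYP-D3(BJ)/def2-SVP to ωB97X-D/def2-TZVP//B3LYP-D3(BJ)/def2-SVP raises the barrier, counted from the separated molecules, by 5.5 kcal/mol.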